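Notes to self on what "the barrier" means for this cycloaddition. Start from the drawings. The diene `[CH2:2]=[CH:8][C:7](=[CH2:9])Br` carries a bromine on C7, an inner carbon; its ends C2 and C9 are plain methylene groups, and C8 bears only hydrogen. The other partner `[CH2:1]=[CH:5]C=O` has the aldehyde group on C5, while C1 is a methylene end. In the product `O=C[C@@H:5]1[CH2:1][CH2:2][CH:8]=[C:7](Br)[CH2:9]1` the ring has six carbons, with the aldehyde on C5 and the bromine on C7, separated by C9.

Bookkeeping from the drawn structures: C2-C1 forms and C9-C5 forms. C8-C7 rises to a double bond. C2-C8 drops to a single bond, C7-C9 drops to a single bond, and C1-C5 drops to a single bond. At the saddle point the reacting atoms make a ring of six, the diene is s-cis and the approach is exo.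

How high is the climb, and in which kind of energy? Counted from where? One saddle point can be quoted as several correct numbers. The convention for these notes: what follows is electronic energy at ωB97M-V/def2-TZVP on geometries from B3LYP-D3(BJ)/def2-SVP in the gas phase wherever nothing else is named, with each barrier counted from the separated molecules.

For the bare starting value the computation yields a barrier of 17.5 kcal/mol in electronic energy above the separated molecules at ωB97M-V/def2-TZVP//B3LYP-D3(BJ)/def2-SVP in the gas phase. Next kind: with vibrations in their ground state included, I get a barrier of 19.6 kcal/mol in electronic energy with zero-point energy above the separated molecules at ωB97M-V/def2-TZVP//B3LYP-D3(BJ)/def2-SVP in the gas phase. The enthalpy of activation is the difference in enthalpy between the transition state and the chosen starting point, meaning electronic energy plus zero-point and thermal terms at the given temperature. Here that comes out as a barrier of 18.7 kcal/mol in enthalpy above the separated molecules at ωB97M-V/def2-TZVP//B3LYP-D3(BJ)/def2-SVP in the gas phase. Then the free energy, where the calculation finds a barrier of 32.3 kcal/mol in free energy (harmonic, 1 atm) above the separated molecules at ωB97M-V/def2-TZVP//B3LYP-D3(BJ)/def2-SVP in the gas phase. How does the treatment of the low modes enter? With it the result is a barrier of 32.8 kcal/mol in free energy (low modes after Grimme, 1 atm) above the separated molecules at ωB97M-V/def2-TZVP//B3LYP-D3(BJ)/def2-SVP in the gas phase. What does the standard state do? Keeping the same treatment of the low modes, the other standard state has a barrier of 30.9 kcal/mol in free energy (low modes after Grimme, 1 M) above the separated molecules at ωB97M-V/def2-TZVP//B3LYP-D3(BJ)/def2-SVP in the gas phase.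

Now the starting point of the count. The two partners form a complex, and that complex is a zero of its own. From it, the same saddle point stands as a barrier of 18.6 kcal/mol in electronic energy above the complex of the two partners at ωB97M-V/def2-TZVP//B3LYP-D3(BJ)/def2-SVP in the gas phase. In free energy from that zero, the computed value is a barrier of 21.6 kcal/mol in free energy (low modes after Grimme, 1 atm) above the complex of the two partners at ωB97M-V/def2-TZVP//B3LYP-D3(BJ)/def2-SVP in the gas phase. How far apart do the two zeros lie on the geometry level itself? There, counted from the complex of the two partners the barrier in electronic energy at B3LYP-D3(BJ)/def2-SVP in the gas phase is 2.9 kcal/mol higher than counted from the separated molecules. One caution: in a basis of this size each partner borrows the other's basis functions once the two are close, which lowers the complex and the transition state by a few kcal/mol against the separated molecules (basis-set superposition).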